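`CC(C)/[CH:8]=[S+:7]/[O-:1].Clc1ccc([C:5]#[CH:4])cc1>>CC(C)[C@H:8]1[S:7][O:1][C:5](c2ccc(Cl)cc2)=[CH:4]1`

`CC(C)/[CH:8]=[S+:7]/[O-:1].CC(C)(C)[C:5]#[CH:4]>>CC(C)[C@H:8]1[S:7][O:1][C:5](C(C)(C)C)=[CH:4]1`

The pair shown is made of two reactions of a single class: from left to right as drawn, a 1,3-dipolar cycloaddition of a sulfine (a thiocarbonyl oxide) to an alkyne each time.

Both reactions have the same sulfine on the left-hand side: C8 carries an isopropyl group and one hydrogen and is double-bonded to S7, and S7 is bonded to O1, with a formal positive charge on S7 and a formal negative charge on O1. The second molecule on the left-hand side is a terminal alkyne in each case, with a triple bond C4-C5, a hydrogen on C4 and the varied group on C5. The right-hand side of each reaction is one molecule, a five-membered ring of C8, S7, O1, C5 and C4, free of formal charges. The ring has two bonds that the left-hand side lacks: C8-C4 forms between the sulfine carbon and the hydrogen-bearing alkyne carbon, and O1-C5 forms between the sulfine oxygen and the other alkyne carbon. The C8-S7 double bond drops to a single bond, and the C4-C5 triple bond becomes a double bond in the ring. The one group that is changed stands on C5, an atom whose bonds change, on both sides of each reaction. In the 4-chlorophenyl member it is a benzene ring joined to C5 through one ring carbon, with chlorine on the para carbon of that ring. In the tert-butyl member it is a quaternary carbon bearing three methyl groups, joined directly to C5.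

One definition serves both members: right-hand side less left-hand side, taken between the separate, relaxed molecules of the two sides; the same structures, optimised at B3LYP-D3(BJ)/def2-SVP, are used for both kinds of energy, and the harmonic frequencies come from that level; neither the level nor the medium changes: each number is a reaction energy at B3LYP-D3(BJ)/def2-SVP in the gas phase; lower means further towards the negative; at 1.0 kcal/mol or less apart, two reaction energies are too close to call; free energy is meant at 298.15 K, with each molecule as an ideal gas at 1 atm; both reactions join two molecules into one; the entropy lost with the free motion of two molecules enters only the free energy, with a plus sign. The reaction energies in electronic energy are -67.2 kcal/mol (the 4-chlorophenyl member) and -68.4 kcal/mol (the tert-butyl member): a difference of 1.2 kcal/mol, and the tert-butyl member lies lower. The 4-chlorophenyl member's reaction energy in free energy amounts to -49.9 kcal/mol, the tert-butyl member's to -50.8 kcal/mol: a difference of 0.9 kcal/mol, too close to call. Subtracting the 4-chlorophenyl member's reaction energy from the tert-butyl member's gives the energy of a formal exchange: the tert-butyl member's reaction forwards, the 4-chlorophenyl member's backwards. From electronic energy to free energy, +17.3 kcal/mol is the shift of the 4-chlorophenyl member's reaction energy and +17.6 kcal/mol that of the tert-butyl member's; that takes the difference from -1.2 kcal/mol to -0.9 kcal/mol: a change of 0.3 kcal/mol. For 566 pairs from 461 reactions of the class, by size, reaction energies shift by 17.2 kcal/mol in the median and differences change by 0.6 kcal/mol; eight in ten differences change by no more than 1.0 kcal/mol; of 435 pairs with a lower member in electronic energy, that member is still the lower in free energy in 403, the other one in none, and the call is too close in 32; this pair was itself counted. In the case of one more pair from this class, estimate the difference in free energy by the one in electronic energy; eight times out of ten the two lie within 1.0 kcal/mol; the ranking is kept in 403 of 435 ranked pairs; single reaction energies are shifted at least twice as much, 17.2 kcal/mol against 0.6 kcal/mol in the median; whether the harmonic treatment is right in itself, these counts do not say. In this pair the difference changes by 0.3 kcal/mol, within the rule's 1.0 kcal/mol; in electronic energy the lower reaction energy belongs to the tert-butyl member; in free energy the call is too close.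

How often such an estimate holds was counted on some computed cases of the class; for further cases it may hold less often.

Oxidised sulfur needs a larger basis than def2-SVP. On the same geometries the more reliable ωB97M-V/def2-TZVP gives electronic reaction energies of -54.3 kcal/mol for the 4-chlorophenyl member and -55.2 kcal/mol for the tert-butyl member.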